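What can be read off the drawing before any number is asked for? The starting ether is `Fc1cc(F)cc(/[CH:3]=[CH:5]/[O:2][CH2:7][CH:1]=[CH2:9])c1`. C3 carries a difluorophenyl ring and is joined by a double bond to C5. C5 is bonded to O2, and O2 to the methylene carbon C7. C7 is joined to C1, and C1 ends in the terminal methylene C9. The two fluorine atoms sit on the ring, away from the reacting atoms.

Which bonds must change? C3-C9 forms and O2-C7 breaks. C5-O2 rises to a double bond, and so an aldehyde appears. C7-C1 rises to a double bond. C3-C5 drops to a single bond, and C1-C9 drops to a single bond. The whole change reads `Fc1cc(F)cc(/[CH:3]=[CH:5]/[O:2][CH2:7][CH:1]=[CH2:9])c1>>Fc1cc(F)cc([C@@H:3]([CH2:9][CH:1]=[CH2:7])[CH:5]=[O:2])c1`. At the transition state the reacting atoms form a ring of six atoms.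

Where is the fork? The bonds are identical in the two paths. One goes by the name chair and leads to `[CH2:7]=[CH:1][CH2:9][C@@H:3]([CH:5]=[O:2])c1cc(F)cc(F)c1`. The other goes by the name boat and leads to `[CH2:7]=[CH:1][CH2:9][C@H:3]([CH:5]=[O:2])c1cc(F)cc(F)c1`. The products as drawn are mirror images, but each path gives both enantiomers, so the fork lies in the shape of the transition state.

What would one expect from the structures alone? The forecaster reasoned that the partial bonds of a chair would be staggered. It reasoned that in a boat the two fragments would lie eclipsed, so that their filled orbitals would push against each other. The forecaster thought that the aryl group on C3 would find room away from the allyl part in the chair. It thought that the fluorine atoms would touch both paths alike. With no groups on C1 and C9, nothing on the allyl side was expected to help the boat. The forecaster expected that the chair path would have the lower barrier, by a clear margin.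

An energy needs its convention stated: the level is ωB97M-V/def2-TZVP//B3LYP-D3(BJ)/def2-SVP in the gas phase and the energies are given in electronic energy, unless something else is named; a barrier is counted from the reactant at its lowest located minimum. On the order of the two barriers, the blind forecast that the chair path would have the lower barrier holds: the barrier in electronic energy above the reactant at its lowest located minimum at ωB97M-V/def2-TZVP//B3LYP-D3(BJ)/def2-SVP in the gas phase on the chair path, 31.9 kcal/mol, is lower than that on the boat path, 36.4 kcal/mol. How wide is the separation? In the calculation, the barrier in electronic energy above the reactant at its lowest located minimum at ωB97M-V/def2-TZVP//B3LYP-D3(BJ)/def2-SVP in the gas phase of the chair path lies 4.5 kcal/mol below that of the boat path. The blind forecast of 5.5 kcal/mol for the gap by which the chair path would lie below the other, both barriers taken in electronic energy above the reactant at its lowest located minimum at ωB97M-V/def2-TZVP//B3LYP-D3(BJ)/def2-SVP in the gas phase, came out 1.0 kcal/mol too large, which counts as a hit. The verdict of the computed barriers is that the chair path is favoured over the boat path, of the paths computed.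

Do the products decide anything? For the two sides of the reaction, the reaction energy in electronic energy between the separate, relaxed molecules of the two sides at ωB97M-V/def2-TZVP//B3LYP-D3(BJ)/def2-SVP in the gas phase on the boat path, -15.2 kcal/mol, and that on the chair path, -15.2 kcal/mol, are about the same.

What then sets the two saddle points apart? A word on the yardstick is needed: by bond order is meant the Wiberg bond order in the IAO basis, at B3LYP-D3(BJ)/def2-SVP. As to position along the path, the transition state is central in both paths. Much is shared: the two paths are about the same in the mean share of their change in bond order that the two forming and breaking bonds have made and the share of its change in bond order that C3-C9 has made, all at the transition state. Which of the two sigma bonds has moved further in each? O2-C7 is further along than C3-C9 at the chair transition state, and at the boat transition state, C3-C9 is less advanced than O2-C7. How far has the breaking bond come? The share of its change in bond order that O2-C7 has made at the chair transition state, 57%, is smaller than that at the boat transition state, 63%. How evenly do the six bonds change? The synchronicity at the boat transition state, 0.58, is smaller than that at the chair transition state, 0.65.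

Does the order of the barriers survive at the level of the geometries themselves? There, the barrier in electronic energy above the reactant at its lowest located minimum at B3LYP-D3(BJ)/def2-SVP in the gas phase on the boat path, 30.3 kcal/mol, is higher than that on the chair path, 27.1 kcal/mol.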